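How high is the barrier for this ring closure, and what margin do I keep on a further reaction like it?

Good question, and we start with the groups on the drawing: `C[C:6]#[N+:5][N-:2][C:4](c1cccnc1)=[O:1]>>C[c:6]1[n:5][n:2][c:4](-c2cccnc2)[o:1]1`. As drawn, from left to right, this step is a ring closure of an N-acyl nitrile imine to a 1,3,4-oxadiazole. On the left, C6 carries a methyl group and is joined by a triple bond to N5. N5 bears a formal positive charge and its neighbour N2 a formal negative charge. N2 is bonded to the carbonyl carbon C4, whose double bond goes to O1. The remaining substituent on C4 is a pyridine ring, a six-membered ring attached through a carbon that is separated from the ring nitrogen by one ring carbon. So the reacting atoms form an open chain, C6, N5, N2, C4, O1, with the methyl group on the carbon at one end and the pyridine ring on the carbon next to the oxygen at the other end. None of these five atoms carries a hydrogen.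

Now the bonds, with the ring on the right written out in alternating single and double bonds. The one bond that forms is C6-O1, and it joins the two ends of the chain. C6-N5 drops from a triple bond to a double bond. C4-O1 drops to a single bond. N2-C4 rises to a double bond. The bond between the two nitrogens is single on both sides. No hydrogen changes its place, and both sides hold the same atoms, so one molecule becomes an isomer of itself. The formal charges on N5 and N2 are gone from the right-hand side. What is new in `C[c:6]1[n:5][n:2][c:4](-c2cccnc2)[o:1]1` is a five-membered ring of one oxygen, two nitrogens and two carbons, in which C6 bears the methyl group and C4 bears the pyridine ring.

Both barriers count from the reactant at its lowest located minimum, at B3LYP-D3(BJ)/def2-SVP, with geometries and harmonic frequencies of that level, as an ideal gas at 298.15 K and 1 atm; in this class one molecule passes through the saddle point. A Gibbs free energy of activation adds to the electronic barrier the changes in zero-point energy, thermal enthalpy and, times minus the temperature, entropy. 7.0 kcal/mol in electronic energy, 7.4 kcal/mol in free energy: a correction of +0.4 kcal/mol. By itself the entropy term is +1.5 kcal/mol: on one molecule's way to the saddle point, translation and nearly all rotation stay as they were. In the 97 reactions counted for this class the median correction is +0.8 kcal/mol, four in five from +0.4 kcal/mol to +1.4 kcal/mol; here it lies at the lower end of that range. For a further reaction of the class: its electronic barrier plus 0.8 kcal/mol, margin 0.6 kcal/mol: enough in at least four of five counted reactions. For this reaction the sum is 7.8 kcal/mol, the computed barrier 7.4 kcal/mol: a gap of 0.4 kcal/mol, inside the margin.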